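Here is the reaction, `O=[N+]([O-])[CH2:4]/[CH:1]=[CH:6]\[CH:5]=[CH2:9]>>O=[N+]([O-])/[CH:4]=[CH:1]/[CH:6]=[CH:5]\[CH3:9]`; which bonds have to be made and broken? H4-C9 forms and H4-C4 breaks, and that is the whole list of bonds that appear or vanish. Every carbon stays in its place in the chain, and one hydrogen travels from one end of that chain to the other.

What do you have at the start? C4 carries the nitro group, with a formal plus on nitrogen and a formal minus on one oxygen, and it also carries two hydrogens, H4 among them. From C4 the chain runs through C1, C6 and C5 to C9, a methylene end. You find two double bonds in it, C1-C6 and C5-C9, with the single bond C6-C5 between them. Look at how the C1-C6 double bond is drawn: C4 and C5 stand cis across it.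

What must happen to the rest of the chain when H4 changes ends? Take the hydrogen off C4, put it on C9, and each double bond has to shift along by one position. C4-C1 rises to a double bond. C1-C6 drops to a single bond. C6-C5 rises to a double bond. C5-C9 drops to a single bond.

And what do you get at the end? C9 is now a methyl group, C4 has one hydrogen left, and the nitro group stands directly on a double bond. The C4-C1 double bond is drawn trans and the C6-C5 double bond cis. You count two double bonds at the start and two at the end, with double and single bonds still alternating along the chain.

So how high is the barrier to this passage of H4?

Energies are electronic, at B3LYP-D3(BJ)/def2-SVP; the barrier is counted from the minimum at the reactant end of the path; each number in a solvent rests on single points at the gas-phase geometries and is set against the gas phase; 0.5 kcal/mol or less counts as about the same.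

The calculation gives the passage of H4 from C4 to C9 a barrier of 28.8 kcal/mol in the gas phase.

In the conductor-like model acetonitrile lowers the barrier by 0.7 kcal/mol and toluene lowers it by 0.4 kcal/mol: the second counts as about the same as in the gas phase.

In SMD acetonitrile lowers the barrier by 0.7 kcal/mol and toluene lowers it by 0.5 kcal/mol: the second counts as about the same as in the gas phase.

For each solvent the two continuum models, the conductor-like one and SMD, give barriers within 0.5 kcal/mol of each other.

By charge is meant the IAO charge.

The named atoms are the hydrogen H4 and the five chain carbons as drawn, from C4 with its nitro group through C1, C6 and C5 to the methylene end C9, and the bonds that change at them are H4-C9, H4-C4, C4-C1, C1-C6, C6-C5 and C5-C9.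

The named atoms bear about as much charge, whatever its sign, at the transition state as at the reactant end of the path.

Take 100 steps computed alike whose named atoms bear about as much charge, signs aside, at the transition state: acetonitrile in the conductor-like model lowers the barrier in 51 of them, leaves it about the same in 33 and raises it in 16; this step is among the 51 with the lower barrier; in SMD acetonitrile lowers this step's barrier.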